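The first reaction is `[C:2](=[CH2:14])=[CH2:9].C/C=[N:10]\C>>C/C=[N+:10](\C)[C:2](=[CH2:14])[CH2-:9]`, and the second reaction is `C[C:11]#[N:13].N[C:4](=[O:8])[OH:5]>>C/[C:11](=[N:13]/[H])[O:8][C:4](N)=[O:5]`. A sceptic takes neither line on trust: each is taken apart atom by atom, and every claim below is either counted off the drawings or comes from the calculation.

Start with the first reaction and ask what goes in. One partner is `[C:2](=[CH2:14])=[CH2:9]`, an allene: three carbons in a row, with C2 in the middle and the methylene ends C9 and C14 on either side of it. C2 carries two double bonds and no hydrogen, while C9 and C14 carry two hydrogens each. Count them: four bonds to hydrogen in the allene. The other partner is `C/C=[N:10]\C`, an imine. Its nitrogen, N10, bears a methyl group and a double bond to a carbon, and that carbon bears a methyl group of its own and one hydrogen. Count the bonds to hydrogen in the imine and there are seven: three on each methyl group and one on the carbon. Both molecules are open chains, and neither carries a formal charge.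

The product is `C/C=[N+:10](\C)[C:2](=[CH2:14])[CH2-:9]`. One bond forms, N10-C2, between the imine nitrogen and the central carbon of the allene. C9-C2 drops to a single bond, and C9 ends as a methylene carbon with a formal negative charge. N10 bears a formal positive charge in the product, with three carbons around it: its methyl carbon, its doubly bonded carbon and C2. Around C2 the drawing shows three neighbours, N10, C9 and C14. Every hydrogen stays on the atom that held it at the start: the first reaction has no bond to hydrogen among those that change. The product of the first reaction differs from its partners in three ways: one new bond between two heavy atoms, one molecule in place of two, and a pair of opposite formal charges, one on a nitrogen and one on a carbon. The level is ωB97M-V/def2-TZVP on geometries from B3LYP-D3(BJ)/def2-SVP in the gas phase throughout; each barrier is counted from the separated molecules. Temperature 298.15 K; zero-point and thermal terms from a frequency calculation at B3LYP-D3(BJ)/def2-SVP. The first reaction's barrier in kcal/mol: electronic energy 22.8; with zero-point energy 24.3; enthalpy 23.5; free energy (harmonic, 1 atm) 35.1; free energy (low modes after Grimme, 1 M) 33.6.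

The second reaction starts from other molecules altogether. One partner is `C[C:11]#[N:13]`, a nitrile: a methyl group on C11, and C11 triply bonded to N13. Three bonds to hydrogen stand here, all on the methyl group. The other partner is `N[C:4](=[O:8])[OH:5]`, a carbamic acid: C4 carries an amino group, a double bond to O8 and a single bond to O5, and O5 holds H5. Three bonds to hydrogen stand in this molecule too, two on the amino group and O5-H5. Neither partner carries a formal charge, and both are open chains.

The product is `C/[C:11](=[N:13]/[H])[O:8][C:4](N)=[O:5]`. Two bonds form, N13-H5 and C11-O8, and one breaks, O5-H5. Three bonds change in order alone: C4-O5 rises to a double bond, C4-O8 drops to a single bond, and C11-N13 drops to a double bond. O8, doubly bonded to C4 at the start, ends as the bridge between C4 and C11, and O5, which held H5, ends as the doubly bonded oxygen on C4. N13 bears the former H5 in the product and stands doubly bonded to C11, which also holds its methyl group and O8. The amino group on C4 and the methyl group on C11 pass through unchanged. The reacting atoms form a ring of six atoms at the saddle point: C11, N13, H5, O5, C4 and O8. The product is one neutral molecule, and the count of bonds to hydrogen stands at six on both sides, with N13-H5 in the place of O5-H5. The second reaction's barrier in kcal/mol: electronic energy 17.9; with zero-point energy 16.8; enthalpy 16.0; free energy (harmonic, 1 atm) 27.8; free energy (low modes after Grimme, 1 M) 26.1.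

Put the two drawings next to each other, and in the second reaction a hydrogen is among the atoms whose bonds form or break, in the first reaction none is; both start from two molecules and end as one; the two are paired because their electronic barriers lie within 5.0 kcal/mol, their heavy atoms within three, they share no molecule and are not of one class. Each drawing holds seven heavy atoms: six carbons and one nitrogen in the first reaction, three carbons, two nitrogens and two oxygens in the second reaction. Each reaction joins an open chain to an open chain, and each places its new bond between heavy atoms on a carbon that bears no hydrogen and sits in a multiple bond. The atom that arrives there is a nitrogen in the first reaction and an oxygen in the second. The first reaction forms one bond and breaks none; the second reaction forms two and breaks one. The first reaction ends with two formal charges on its product, the second reaction with none. Both products are open chains, one molecule each. Moving the standard state from 1 atm to 1 M lowers both free-energy barriers by 1.9 kcal/mol at 298.15 K (RT ln 24.46): in each reaction two molecules become one saddle point. The low modes' treatment after Grimme moves the first reaction's barrier by +0.4 and the second's by +0.2 kcal/mol in the last step, apart from the standard state.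

In electronic energy the first reaction's barrier is the higher by 4.9 kcal/mol, in free energy (low modes after Grimme, 1 M) by 7.5 kcal/mol: the gap has grown by 2.6 kcal/mol. Zero-point energy gives +2.6, the step to enthalpy 0.0, the step to free energy -0.2 and the last step +0.2 kcal/mol to the first reaction's barrier less the second's: in sum +2.6 kcal/mol, from +4.9 kcal/mol in electronic energy to +7.5 kcal/mol in free energy (low modes after Grimme, 1 M); a plus raises the first reaction's barrier against the second's. Of the four steps zero-point energy moves the gap most; that step leads in 57 of every 100 pairs of this kind (a hydrogen at the changing bonds in one reaction alone; both from two molecules to one) drawn as this one is, computed alike, in which one step leads at all. Zero-point energy shifts the second reaction's barrier by -1.1 and the first reaction's by +1.5 kcal/mol; 2.6 kcal/mol lies between the two steps, and the lower one is the second reaction's. The bond O5-H5 sits in the carbamic acid of the second reaction, at the oxygen singly bonded to C4. Above 2,500 cm-1 the first reaction has eleven modes in the two separate molecules and eleven at the saddle point, the second six and five; in both the first count equals the number of bonds to hydrogen atoms; the second reaction has one such mode fewer at its saddle point and one bond to hydrogen that breaks, O5-H5; the first reaction has none fewer and none that breaks. Set the stretches of the bonds to hydrogen beside everything else, and the first reaction's zero-point step has +0.2 from the modes above 2,500 cm-1 and +1.3 kcal/mol from all other modes together, the second's -5.4 and +4.3 kcal/mol: the part of the modes above 2,500 cm-1 is the lower in the second reaction, by 5.6 kcal/mol. H5 moves from O5 to N13 in the second reaction, and in this pair, as in 67 of 100 of its kind, the lower zero-point step is that of the reaction with a hydrogen among the atoms whose bonds form or break; here every pair of the kind is counted, whichever step leads, and only the two zero-point steps are compared. Stretches of bonds to hydrogen make up the modes above 2,500 cm-1; the second reaction's saddle point has one such stretch fewer than the two separate molecules, that of the bond to hydrogen that breaks, and that stretch's zero-point energy comes off the barrier; the modes above 2,500 cm-1 put 5.6 kcal/mol between the two zero-point steps, and all other modes together take back 3.0 kcal/mol of it.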